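Two bonds have to be made in `C=C/[CH:3]=[N+:9](/C)[O-:2].CC(=O)OC[C:4]#[C:5]C>>C=C[C@H:3]1[N:9](C)[O:2][C:4](COC(C)=O)=[C:5]1C`: C3-C5 and O2-C4. What gives way is multiple bonding: C3-N9 drops to a single bond, and C5-C4, a triple bond on the left, becomes a double bond on the right. As drawn, from left to right, this step is a 1,3-dipolar cycloaddition of a nitrone to an alkyne.

On the left, C3 carries a vinyl group and is doubly bonded to N9. That nitrogen bears a methyl group and the formal positive charge, while O2, attached to N9, bears the formal negative charge. In the alkyne, C5 carries a methyl group and C4 a methylene group bound to the ester oxygen. The product holds a ring of five atoms: C3, C5, C4, O2 and N9. Neither N9 nor O2 carries a formal charge there, and the vinyl group remains on C3. At the saddle point, the reacting atoms form a ring of five atoms.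

That saddle point and the minima on both sides were optimised at B3LYP-D3(BJ)/def2-SVP in gas phase; each of the other levels is a single point on those geometries. How high is the barrier at the level of the optimisation? What do the two single points give for it? What reaction energy belongs to each level?

Unless something else is named, an energy here is an electronic energy at B3LYP-D3(BJ)/def2-SVP in the gas phase and a barrier is counted from the separated molecules. The step has to pass a barrier of 9.4 kcal/mol in electronic energy above the separated molecules at B3LYP-D3(BJ)/def2-SVP in the gas phase. The first single point yields a barrier of 19.2 kcal/mol in electronic energy above the separated molecules at B3LYP/def2-SVP//B3LYP-D3(BJ)/def2-SVP in the gas phase. The second single point brings a barrier of 15.8 kcal/mol in electronic energy above the separated molecules at M06-2X/def2-TZVP//B3LYP-D3(BJ)/def2-SVP in the gas phase.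

Now the two ends of the path. The optimisation level assigns the step a -43.3 kcal/mol reaction energy in electronic energy between the separate, relaxed molecules of the two sides at B3LYP-D3(BJ)/def2-SVP in the gas phase. The first single point returns a -34.4 kcal/mol reaction energy in electronic energy between the separate, relaxed molecules of the two sides at B3LYP/def2-SVP//B3LYP-D3(BJ)/def2-SVP in the gas phase. The second single point returns a -42.6 kcal/mol reaction energy in electronic energy between the separate, relaxed molecules of the two sides at M06-2X/def2-TZVP//B3LYP-D3(BJ)/def2-SVP in the gas phase.

The shifts in the barrier come next, in the same order of levels. At B3LYP-D3(BJ)/def2-SVP, in electronic energy, the D3(BJ) dispersion term lowers the barrier, counted from the separated molecules, by 9.8 kcal/mol. With B3LYP-D3(BJ)/def2-SVP as the reference, M06-2X/def2-TZVP//B3LYP-D3(BJ)/def2-SVP gives a barrier, counted from the separated molecules, that is 6.4 kcal/mol higher, in electronic energy in the gas phase.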